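The reaction as drawn is `C[C:8]#[CH:5].Clc1ccccc1[S:9][OH:3]>>C/[CH:8]=[CH:5]/[S@:9](c1ccccc1Cl)=[O:3]`. On the left, the alkyne carries a methyl group on C8, while C5, its other triply bonded carbon, is terminal and bears one hydrogen. The second partner has sulfur at its centre: S9 is bonded to a benzene ring with a chlorine on the carbon next to the one bearing sulfur, and on its other side to O3, which carries H3. Read across the arrow, H3 leaves O3 and sits on C8, while S9 becomes attached to C5. So C8-H3 and C5-S9 form and O3-H3 breaks. On the right, C8 bears the methyl group and the former H3, C5 bears S9 and its own hydrogen, and the link between these two carbons is drawn double where the alkyne has it triple. The sulfur carries the ring, C5 and an oxygen drawn doubly bonded to it. The step drawn here, read from left to right, is a syn addition of a sulfenic acid to an alkyne over five centres, giving the vinyl sulfoxide.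

What stays open is the course of these three bonds along the path. Throughout, energies are given in electronic energy at B3LYP-D3(BJ)/def2-SVP in the gas phase and a barrier is counted from the complex of the two partners, unless something else is named. Likewise, bond orders are Wiberg bond orders in the IAO basis and charges are IAO charges. The distances to watch are those from H3 to C8 and to O3, and from C5 to S9. 2% of the way along the stretch of the path in which the bonds change, the electronic energy at B3LYP-D3(BJ)/def2-SVP in the gas phase lies 7.9 kcal/mol above the complex of the two partners; C8-H3 measures 1.92 Å (bond order 0.07), C5-S9 measures 2.70 Å (0.08), O3-H3 measures 0.99 Å (0.78).

Where does the transition state lie? The transition state lies at 40% of the stretch of the path in which the bonds change. The saddle point stands at a 19.2 kcal/mol barrier in electronic energy above the complex of the two partners at B3LYP-D3(BJ)/def2-SVP in the gas phase. Beside it stands a 23.1 kcal/mol barrier in electronic energy above the complex of the two partners at ωB97M-V/def2-TZVP//B3LYP-D3(BJ)/def2-SVP in the gas phase. The bonds to read at this saddle point are once more C8-H3, C5-S9 and O3-H3. 40% of the way along the stretch of the path in which the bonds change, the electronic energy at B3LYP-D3(BJ)/def2-SVP in the gas phase lies 19.2 kcal/mol above the complex of the two partners; C8-H3 measures 1.41 Å (bond order 0.38), C5-S9 measures 2.37 Å (0.37), O3-H3 measures 1.20 Å (0.48). From the point at 40% of that stretch the energy has 34.5 kcal/mol yet to fall to the minimum at the product end of the path. The step as a whole has a reaction energy that comes to -15.3 kcal/mol in electronic energy between the minima at the two ends of the path at B3LYP-D3(BJ)/def2-SVP in the gas phase. The path has a single stage.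

Do O3-H3 and C8-H3 change together or one after the other? Along the path O3-H3 and C8-H3 change together. How do these two bonds stand at the transition state? At the transition state, O3-H3 and C8-H3 are about equally far along. Taken over all three bonds, is the transition state early, central or late? Early or late is judged here by the bond orders: on average the three forming and breaking bonds have come 41% of their way at the transition state (early under 40%, late over 60%), which makes it central; the place on the way, in per cent of the stretch, is a second measure. At what point of the stretch does each bond reach the middle of its change? C8-H3 is half changed at 42% of the stretch of the path in which the bonds change, O3-H3 is half changed at 42% of that stretch, and C5-S9 is half changed at 43% of that stretch.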